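Two ketenes meet in this case, and the drawn structures already show which groups stand at the reacting atoms. In `CC(C)(C)[CH:8]=[C:6]=O` the tert-butyl group and a hydrogen sit on C8, and C8 is double-bonded to the ketene carbon C6, whose oxygen carries no label. In `ClC=[C:5]=[O:7]` the ketene carbon C5 is double-bonded to O7 on one side and, on the other, to a carbon bearing the chlorine and a hydrogen. The two partners therefore enter through different bonds: the carbon-carbon double bond of the tert-butyl compound and the carbon-oxygen double bond of the chlorine compound.

The product is `CC(C)(C)[C@@H:8]1[C:6](=O)[O:7]/[C:5]1=C/Cl`, drawn with a four-membered ring. That ring holds C8, C6, O7 and C5 in this sequence. The tert-butyl group remains on C8, C6 is a carbonyl carbon, and C5 carries an exocyclic double bond to the carbon with the chlorine. C8-C5 forms and C6-O7 forms. C8-C6 drops to a single bond, and C5-O7 drops to a single bond.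

The step drawn here, read from left to right, is a [2+2] cycloaddition of two ketenes to a 4-alkylidene beta-lactone (the diketene type).

The drawing leaves several matters open. Where on the path does the transition state lie, and how high does it stand? In how many stages does the path run? And do C8-C5 and C6-O7 change together or one after the other?

To follow the path, a convention is needed: energies are given in electronic energy at B3LYP-D3(BJ)/def2-SVP in the gas phase, unless something else is named, and a barrier is counted from the complex of the two partners. Likewise, bond orders are Wiberg bond orders in the IAO basis.

Two distances deserve attention throughout, the one between C8 and C5 and the one between C6 and O7. On the computed path, at 26% of the stretch of the path in which the bonds change the electronic energy at B3LYP-D3(BJ)/def2-SVP in the gas phase is 16.1 kcal/mol above the complex of the two partners, with C8-C5 at 2.15 Å (bond order 0.27), C6-O7 at 2.54 Å (0.05).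

The next thing to locate is the saddle point. The transition state comes at 43% of the stretch of the path in which the bonds change. Judged by how far the bond changes have come, the transition state is early.

How high does the saddle point stand? The calculation reaches a barrier in electronic energy above the complex of the two partners at B3LYP-D3(BJ)/def2-SVP in the gas phase that comes to 19.8 kcal/mol. Alongside it stands a barrier in electronic energy above the complex of the two partners at ωB97M-V/def2-TZVP//B3LYP-D3(BJ)/def2-SVP in the gas phase that comes to 20.4 kcal/mol.

The sequence of the two new bonds is the remaining question. As for their order, along the path C6-O7 lags behind C8-C5. In terms of position on the path, C8-C5 is half changed at 41% of the stretch of the path in which the bonds change, and C6-O7 is half changed at 71% of that stretch. As for the number of stages, the path runs in one stage.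

The two distances are worth reading once again on the product side of the saddle point, where the four ring atoms are the place to look. Beyond the saddle point, at 74% of the stretch of the path in which the bonds change the electronic energy at B3LYP-D3(BJ)/def2-SVP in the gas phase is 6.4 kcal/mol above the complex of the two partners, with C8-C5 at 1.58 Å (bond order 0.89), C6-O7 at 1.84 Å (0.54).

The point at 74% of that stretch is not the path's end: its energy stands 37.7 kcal/mol above the minimum at the product end of the path. The optimised minima give a reaction energy of -31.3 kcal/mol in electronic energy between the minima at the two ends of the path at B3LYP-D3(BJ)/def2-SVP in the gas phase.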